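`CC[N+:4]([B-:5](C)(C)[CH2:7][CH:8]=[CH2:2])=[CH2:6]`

The boron atom B5 of the reactant carries two methyl groups, a formal negative charge and an allyl group bound through its methylene end C7. Its neighbour N4 bears an ethyl group, a formal positive charge and a double bond to the methylene carbon C6, so C6 stands two bonds from boron. The allyl chain runs from C7 through C8 to its other methylene end, C2. The step as drawn is `CC[N+:4]([B-:5](C)(C)[CH2:7][CH:8]=[CH2:2])=[CH2:6]>>CC[N:4]([B:5](C)C)[CH2:6][CH2:2][CH:8]=[CH2:7]`.

As drawn, from left to right, this step is a transfer of the allyl group from boron to the imine carbon within the adduct of an allylborane with an imine, over a ring of six, giving an aminoborane.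

In the drawing, C2-C6 forms and C7-B5 breaks. C8-C7 rises to a double bond, C2-C8 drops to a single bond and N4-C6 drops to a single bond. At the transition state the reacting atoms form a ring of six atoms in a chair.

From the structures, the iminium carbon should be a strong electrophile and the allyl group on the anionic boron a strong nucleophile. The forecaster reasoned that the chair should let the two meet with little distortion. The forecaster reasoned that a new carbon-carbon bond should outweigh the loss of a weak boron-carbon bond. It expected the charge separation of the reactant to be relieved. The forecaster concluded that the step should be strongly downhill.

The height of the climb comes first. Barriers are counted from the minimum at the reactant end of the path; unless something else is named they are given in electronic energy, in the gas phase, at ωB97M-V/def2-TZVP//B3LYP-D3(BJ)/def2-SVP. For this step the calculation gives a barrier in electronic energy above the minimum at the reactant end of the path at ωB97M-V/def2-TZVP//B3LYP-D3(BJ)/def2-SVP in the gas phase that comes to 6.7 kcal/mol. The blind forecast of 9.0 kcal/mol for the barrier in electronic energy above the minimum at the reactant end of the path at ωB97M-V/def2-TZVP//B3LYP-D3(BJ)/def2-SVP in the gas phase came out 2.3 kcal/mol too high.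

Across levels of theory, with the saddle point and the minima on both sides kept as optimised at B3LYP-D3(BJ)/def2-SVP, the barrier in electronic energy above the minimum at the reactant end of the path in the gas phase comes to 3.7 kcal/mol at B3LYP-D3(BJ)/def2-SVP, 3.2 kcal/mol at B3LYP-D3(BJ)/6-31G(d), 4.9 kcal/mol at B3LYP-D3(BJ)/def2-TZVP, 5.4 kcal/mol at ωB97X-D/def2-SVP and 6.7 kcal/mol at ωB97M-V/def2-TZVP. Two of these levels change the basis set alone. In the first case, in electronic energy in the gas phase, the change from B3LYP-D3(BJ)/def2-SVP to B3LYP-D3(BJ)/6-31G(d)//B3LYP-D3(BJ)/def2-SVP moves the barrier, counted from the minimum at the reactant end of the path, by 0.5 kcal/mol, which counts as about the same. In the second, in electronic energy in the gas phase, the change from B3LYP-D3(BJ)/def2-SVP to B3LYP-D3(BJ)/def2-TZVP//B3LYP-D3(BJ)/def2-SVP raises the barrier, counted from the minimum at the reactant end of the path, by 1.2 kcal/mol. With a change of functional, in electronic energy in the gas phase, the change from B3LYP-D3(BJ)/def2-SVP to ωB97X-D/def2-SVP//B3LYP-D3(BJ)/def2-SVP raises the barrier, counted from the minimum at the reactant end of the path, by 1.7 kcal/mol.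

Solvent enters last. Going from the gas phase to a conductor-like polarizable continuum model of acetonitrile at B3LYP-D3(BJ)/def2-SVP, in electronic energy, raises the barrier, counted from the minimum at the reactant end of the path, by 1.5 kcal/mol. With the second model of that solvent, going from the gas phase to the SMD (solvation model based on density) continuum model of acetonitrile at B3LYP-D3(BJ)/def2-SVP, in electronic energy, raises the barrier, counted from the minimum at the reactant end of the path, by 1.7 kcal/mol. A second solvent comes next. Going from the gas phase to a conductor-like polarizable continuum model of toluene at B3LYP-D3(BJ)/def2-SVP, in electronic energy, moves the barrier, counted from the minimum at the reactant end of the path, by 0.8 kcal/mol, which counts as about the same. With its second model, going from the gas phase to the SMD (solvation model based on density) continuum model of toluene at B3LYP-D3(BJ)/def2-SVP, in electronic energy, moves the barrier, counted from the minimum at the reactant end of the path, by 0.8 kcal/mol, which counts as about the same.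

What remains is where the step leads. The path brings a reaction energy in electronic energy between the minima at the two ends of the path at B3LYP-D3(BJ)/def2-SVP in the gas phase that comes to -26.8 kcal/mol. The step closes with a reaction energy in electronic energy between the minima at the two ends of the path at ωB97M-V/def2-TZVP//B3LYP-D3(BJ)/def2-SVP in the gas phase that comes to -27.0 kcal/mol. The blind forecast of -42.0 kcal/mol for the reaction energy in electronic energy between the minima at the two ends of the path at ωB97M-V/def2-TZVP//B3LYP-D3(BJ)/def2-SVP in the gas phase came out 15.0 kcal/mol too low.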